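Begin with what is drawn and with nothing else. In `C/[N+:7]([CH2-:9])=[CH:8]\[C:10](C)=[O:4]` the nitrogen N7 carries a methyl group and a formal positive charge. N7 is joined to C9, a methylene end with a formal negative charge, and by a double bond to C8. C8 bears one hydrogen and an acetyl group: C10 is the carbonyl carbon of that group, bonded directly to C8, and O4 is its oxygen. In `COC(=O)OC[C:2]#[CH:3]` C2 and C3 share a triple bond. C3 bears one hydrogen. C2 bears a methylene group, and that methylene links through oxygen to a methyl carbonate. The whole reaction, as drawn, is `C/[N+:7]([CH2-:9])=[CH:8]\[C:10](C)=[O:4].COC(=O)OC[C:2]#[CH:3]>>COC(=O)OC[C:2]1=[CH:3][C@@H:8]([C:10](C)=[O:4])[N:7](C)[CH2:9]1`.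

Two bonds form, C8-C3 and C9-C2. C3-C2, triple on the left, stands as a double bond on the right, and N7-C8, double on the left, stands as a single bond. The product `COC(=O)OC[C:2]1=[CH:3][C@@H:8]([C:10](C)=[O:4])[N:7](C)[CH2:9]1` carries a five-membered ring. In the drawing the acetyl group stays on C8 and the carbonate arm stays on C2, and the formal charges on N7 and C9 are gone. Those are the drawn facts.

The step drawn here, read from left to right, is a 1,3-dipolar cycloaddition of an azomethine ylide to an alkyne.

For energies, the calculation has to be asked. The level is B3LYP-D3(BJ)/def2-SVP in the gas phase, the energies are given in electronic energy and a barrier is counted from the complex of the two partners, unless something else is named. For the bonds, the bond orders are of Wiberg's kind, in the IAO basis.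

Where on the path does the transition state lie? The transition state comes at 36% of the stretch of the path in which the bonds change. A place on the path is only a place, so turn to the atoms. How long are C8-C3 and C9-C2 at that point? At 36% of the stretch of the path in which the bonds change, the electronic energy at B3LYP-D3(BJ)/def2-SVP in the gas phase is 11.0 kcal/mol above the complex of the two partners, with C8-C3 at 2.44 Å (bond order 0.23), C9-C2 at 2.37 Å (0.24).

How high is the barrier? The calculation puts it at an 11.0 kcal/mol barrier in electronic energy above the complex of the two partners at B3LYP-D3(BJ)/def2-SVP in the gas phase. Beside that stands a 10.6 kcal/mol barrier in electronic energy above the complex of the two partners at ωB97M-V/def2-TZVP//B3LYP-D3(BJ)/def2-SVP in the gas phase.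

How much of their change in bond order do C8-C3 and C9-C2 carry at the transition state? The two forming bonds have made 23% of their change in bond order at the transition state, on average: by that measure (under 40% early, over 60% late) it is early; where it lies on the way, in per cent of the stretch, is another measure.

The path has a single stage.

And further along the stretch, what are C8-C3 and C9-C2? At 97% of the stretch of the path in which the bonds change, the electronic energy at B3LYP-D3(BJ)/def2-SVP in the gas phase is 38.4 kcal/mol below the complex of the two partners, with C8-C3 at 1.64 Å (bond order 0.93), C9-C2 at 1.56 Å (0.96).

From the point at 97% of that stretch the energy has 21.9 kcal/mol yet to fall to the minimum at the product end of the path. The calculation finds a reaction energy of -60.3 kcal/mol in electronic energy between the minima at the two ends of the path at B3LYP-D3(BJ)/def2-SVP in the gas phase.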